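`CC(C)/[CH:5]=[S+:8]/[O-:1].C[C:2]#[C:4]c1cccnc1`

The bonds you have to make are C5-C2 and O1-C4, and you find them in the reaction as drawn, `CC(C)/[CH:5]=[S+:8]/[O-:1].C[C:2]#[C:4]c1cccnc1>>CC(C)[C@H:5]1[S:8][O:1][C:4](c2cccnc2)=[C:2]1C`. The step drawn here, read from left to right, is a 1,3-dipolar cycloaddition of a sulfine (a thiocarbonyl oxide) to an alkyne. This sulfine has two forms, and this step starts from the one with the larger group on carbon across from the oxygen; its barrier and reaction energy count from that form alone. And what do you have to break? No two atoms part company as drawn, but C5-S8 drops to a single bond, and C2-C4, a triple bond in the alkyne, drops to a double bond. Now look at the molecules one at a time. What do you see in the sulfine, `CC(C)/[CH:5]=[S+:8]/[O-:1]`? C5 carries one hydrogen and an isopropyl group and is double-bonded to S8. S8 bears a formal positive charge, and O1, singly bound to S8, bears a formal negative charge. And the alkyne, `C[C:2]#[C:4]c1cccnc1`? C2 carries a methyl group, and C4 carries a pyridine ring, attached through the ring carbon meta to the ring nitrogen. What is new in the product, `C[C:2]1=[C:4](c2cccnc2)[O:1][S:8][C@@H:5]1C(C)C`? You now have a five-membered ring built from C5, S8, O1, C4 and C2, and the formal charges on S8 and O1 are gone. C5 has become a stereocentre, bearing C2 beside its hydrogen and isopropyl group. C4 bears O1 beside its pyridine ring, and C2 bears C5 beside its methyl group. Geometries from B3LYP-D3(BJ)/def2-SVP; on them electronic energies in the gas phase, barriers from the complex of the two partners. Between B3LYP-D3(BJ)/def2-SVP and B3LYP-D3(BJ)/def2-TZVP this step's barrier moves by +4.7 kcal/mol: from 20.6 kcal/mol to 25.3 kcal/mol. The class's own record, 50 steps computed alike: a median move of +4.8 kcal/mol, eight of ten from +3.8 kcal/mol to +5.7 kcal/mol: this step lies inside that span. The barrier at B3LYP-D3(BJ)/def2-TZVP of a next step computed alike is estimated by its barrier at B3LYP-D3(BJ)/def2-SVP with the class's median added, give or take 1.0 kcal/mol: in the class itself that held for eight of ten or more of the steps. Taken as it is, this step's barrier at B3LYP-D3(BJ)/def2-SVP misses the one at B3LYP-D3(BJ)/def2-TZVP by 4.7 kcal/mol; once the median is added the distance is 0.1 kcal/mol (the sum: 25.4 kcal/mol): within the allowance. This step is itself among the 50 steps counted.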